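`CC(=O)[C:8]#[N+:1][O-:5].C[C:6]#[C:2]c1ccccn1`

Question: which bonds have to be made and broken at C8, N1, O5, C6 and C2 in `CC(=O)[C:8]#[N+:1][O-:5].C[C:6]#[C:2]c1ccccn1>>CC(=O)[c:8]1[n:1][o:5][c:2](-c2ccccn2)[c:6]1C`, and where does this step stand in its class?

As drawn, from left to right, this step is a 1,3-dipolar cycloaddition of a nitrile oxide to an alkyne.

The new bonds are two: C8-C6 forms between the carbon of the nitrile oxide and one carbon of the alkyne, and O5-C2 forms between the oxygen of the nitrile oxide and the other carbon of the alkyne. No pair of atoms bonded on the left is parted on the right. What is given up is multiple-bond character: C8-N1 is a triple bond in `CC(=O)[C:8]#[N+:1][O-:5]` and a double bond in the product, and C6-C2 is a triple bond in `C[C:6]#[C:2]c1ccccn1` and a double bond in the product.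

In the nitrile oxide, C8 carries an acetyl group, N1 bears a formal positive charge, and O5, bound to N1, bears a formal negative charge. In the alkyne, C6 carries a methyl group and C2 carries a pyridine ring, joined through the ring carbon next to the pyridine nitrogen. The right side is a single neutral molecule, `CC(=O)[c:8]1[n:1][o:5][c:2](-c2ccccn2)[c:6]1C`: a ring of five atoms running C8, N1, O5, C2, C6, with both formal charges gone. In this ring the methyl-bearing C6 stands between the acetyl-bearing C8 and the pyridine-bearing C2, and the ring oxygen O5 is bound to the pyridine-bearing carbon.

By reaction energy is meant the difference between the separate, relaxed molecules of the two sides; the energies are electronic, in the gas phase; both levels are run on one set of geometries, from B3LYP-D3(BJ)/def2-SVP.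

For this step the calculation gives a reaction energy of -86.0 kcal/mol at B3LYP-D3(BJ)/def2-SVP and of -88.7 kcal/mol at ωB97M-V/def2-TZVP, a shift of -2.7 kcal/mol.

For this class (231 counted steps), the median shift is -3.5 kcal/mol, with eight of ten between -4.5 kcal/mol and -2.6 kcal/mol; this step is among those counted and lies inside that span.

With a further step of this class in hand, take 3.5 kcal/mol off its reaction energy at B3LYP-D3(BJ)/def2-SVP to estimate the one at ωB97M-V/def2-TZVP, give or take 1.0 kcal/mol (how far the span above reaches from its median); what the margin covers is the shift's spread among the counted steps, not the error of either level.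

Worked on this step, -86.0 kcal/mol less 3.5 kcal/mol makes -89.5 kcal/mol; the calculation at ωB97M-V/def2-TZVP has -88.7 kcal/mol; the difference, 0.8 kcal/mol, is inside the margin.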